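`Cl[C@H:5]1[CH2:1][C:4](c2ccccc2)=[N:3]1>>Cl/[CH:5]=[N:3]/[C:4](c1ccccc1)=[CH2:1]`

`F[C@@H:5]1[CH2:1][C:4](c2ccccc2)=[N:3]1>>F/[CH:5]=[N:3]/[C:4](c1ccccc1)=[CH2:1]`

Taken from left to right as drawn, each of the two reactions is a four-electron ring opening of a 1-azetine.

The same skeleton of atoms stands in both reactions. On the left-hand side of the chloro member and of the fluoro member lies a four-membered ring, closed by C5, C1, C4 and N3 in that sequence: C1 is a methylene carbon, C4 carries a phenyl group and a double bond to N3, and C5 carries one hydrogen and a halogen. The right-hand side of each has no four-membered ring. An open chain runs there from C5 through N3 and C4 to C1, and C1 is a terminal methylene carbon. C1-C5 breaks. C1-C4 rises to a double bond, N3-C5 rises to a double bond, and C4-N3 drops to a single bond. The one group that differs between the two reactions is this halogen: chlorine in the chloro member, fluorine in the fluoro member. On the left-hand side the group stands on C5, the ring atom bonded to N3 and C1, so it is on an atom whose bonds change. On the right-hand side it stands on that same atom, C5, which is doubly bonded to N3 and has no bond to C1.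

The reaction energies compared are electronic ones, for the gas phase; two reaction energies within 1.0 kcal/mol of each other are too close to call; otherwise the more negative one is named as the lower; one definition serves both members: right-hand side less left-hand side, taken between the reactant and the product, each at its lowest located minimum; structures are not part of the comparison: reactants and products are those optimised at B3LYP-D3(BJ)/def2-SVP for both levels.

At B3LYP-D3(BJ)/def2-SVP the chloro member shows a reaction energy of -4.5 kcal/mol, the fluoro member one of -6.6 kcal/mol; the fluoro member's reaction energy is the lower of the two, by 2.1 kcal/mol.

The reaction energies at ωB97M-V/def2-TZVP are 0.4 kcal/mol (the chloro member) and -2.3 kcal/mol (the fluoro member); the difference comes to 2.7 kcal/mol, and the lower value belongs to the fluoro member.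

The difference, the fluoro member's reaction energy less the chloro member's, is what a formal exchange would cost or give: the fluoro member's reaction forwards together with the chloro member's backwards.

From B3LYP-D3(BJ)/def2-SVP to ωB97M-V/def2-TZVP, +4.9 kcal/mol is the shift of the chloro member's reaction energy and +4.3 kcal/mol that of the fluoro member's; the difference reads -2.1 kcal/mol at B3LYP-D3(BJ)/def2-SVP and -2.7 kcal/mol at ωB97M-V/def2-TZVP and so changes by 0.6 kcal/mol.

For 399 counted pairs from 336 reactions of the class, 0.8 kcal/mol is the median size of a difference's change, 5.2 kcal/mol that of a reaction energy's shift; in eight pairs out of ten the change is 1.6 kcal/mol or less; ranking is possible at B3LYP-D3(BJ)/def2-SVP for 308 pairs: at ωB97M-V/def2-TZVP the ranking comes out the same in 261, opposite in none, too close to call in 47; the pairs counted for the class include this pair.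

If a pair is a new one of this class, the difference at ωB97M-V/def2-TZVP can be put equal to the one at B3LYP-D3(BJ)/def2-SVP, a rule that is off by 1.6 kcal/mol or less eight times out of ten; the ranking is kept in 261 of 308 ranked pairs; single reaction energies are shifted at least twice as much, 5.2 kcal/mol against 0.8 kcal/mol in the median; whether either level is right in itself, these counts do not say.

This pair: a change of 0.6 kcal/mol in the difference, within the 1.6 kcal/mol that covers eight pairs in ten; the fluoro member stays the lower member, at B3LYP-D3(BJ)/def2-SVP and at ωB97M-V/def2-TZVP.

How often such an estimate holds was counted on some computed cases of the class; for further cases it may hold less often.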